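Here is what has to happen in the vinyl member, on the board as `C=C[N:4]=[N+:9]=[N-:2].N#CC[C:6]1=[CH:3]CCCC1>>C=C[N:4]1[N:9]=[N:2][C@@H:3]2CCCC[C@:6]12CC#N`: two bonds have to be made, N4-C6 and N2-C3. Nothing has to leave, and every atom of both molecules is still there in the product. Along the way C6-C3 drops to a single bond and N4-N9 drops to a single bond.

Let us read the two molecules slowly. The azide, `C=C[N:4]=[N+:9]=[N-:2]`, is a chain of three nitrogens, N4, N9 and N2, with a group attached to N4 and nothing attached to N2. As drawn, N9 carries the formal positive charge and N2 the formal negative charge. The other molecule, `N#CC[C:6]1=[CH:3]CCCC1`, is a ring of six carbons with one double bond, between C6 and C3. C6 bears a methylene that ends in a cyano group, and C3 bears a hydrogen.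

Now we lay one molecule against the other. The ends of the nitrogen chain go to the ends of the double bond: N4 to C6, and N2 to C3. At the transition state the reacting atoms form a ring of five atoms, namely N4, N9, N2, C3 and C6. All four members of our series share this ring, and all four share the carbon ring partner drawn above.

What differs is one group, the group on N4. Beside the vinyl azide we write three others: `N#CC[N:4]=[N+:9]=[N-:2]` with a cyanomethyl group, `C[N:4]=[N+:9]=[N-:2]` with a methyl group and `CC[N:4]=[N+:9]=[N-:2]` with an ethyl group. In every case the change begins at the carbon attached directly to N4. That carbon stands one bond from N4, an atom with a new bond to make, and three bonds from N2.

We can sort the four as drawn. In the methyl, ethyl and cyanomethyl members the carbon on N4 is saturated. In the vinyl member that carbon belongs to a carbon-carbon double bond. Among the three saturated groups, methyl and ethyl hold carbon and hydrogen alone, while the cyanomethyl group places a cyano group on the carbon attached to N4.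

So we have some open questions on the board. How high is the climb to the transition state for each member? Does one change at N4 move it at all? And which other quantity changes from member to member along with it?

The level is ωB97M-V/def2-TZVP//B3LYP-D3(BJ)/def2-SVP in the gas phase, the energies are given in electronic energy and a barrier is counted from the separated molecules, unless something else is named. As computed, in rising order of the barrier in electronic energy above the separated molecules at ωB97M-V/def2-TZVP//B3LYP-D3(BJ)/def2-SVP in the gas phase: the cyanomethyl member, 17.8 kcal/mol; the ethyl member, 20.4 kcal/mol, and the methyl member, 20.4 kcal/mol, about the same; the vinyl member, 22.0 kcal/mol. Between those entries the calculation leaves a range of 4.2 kcal/mol between the lowest and the highest value of the barrier in electronic energy above the separated molecules at ωB97M-V/def2-TZVP//B3LYP-D3(BJ)/def2-SVP in the gas phase in the series.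

Now we step inside the transition state. Charges are IAO charges and bond orders are Wiberg bond orders in the IAO basis, at B3LYP-D3(BJ)/def2-SVP. The transition state is early in all four members. How far have the two new bonds come in each member? N4-C6 has covered 33% of the way to its product bond order at the transition state of the cyanomethyl member, and N2-C3 has covered 42% of the way to its product bond order. Next on the board, N4-C6 has covered 34% of the way to its product bond order at the transition state of the methyl member, and N2-C3 has covered 41% of the way to its product bond order. Beside that, N4-C6 has covered 34% of the way to its product bond order at the transition state of the ethyl member, and N2-C3 has covered 42% of the way to its product bond order. We close the column with this: N4-C6 has covered 32% of the way to its product bond order at the transition state of the vinyl member, and N2-C3 has covered 41% of the way to its product bond order.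

Where does the charge stand at that point? We start on N4, the atom that bears the group. There the calculation places a charge of -0.23 e on N4 at the transition state of the cyanomethyl member and a charge of -0.21 e on N4 at the transition state of the methyl member. The other two entries are a charge of -0.22 e on N4 at the transition state of the ethyl member and a charge of -0.20 e on N4 at the transition state of the vinyl member.

Then we walk to the other end of the chain, to N2, which carries no group. In rising order of the charge on N2 at the transition state: the ethyl member, -0.19 e, and the methyl member, -0.19 e, about the same; the cyanomethyl member, -0.16 e, and the vinyl member, -0.15 e, about the same.

Does this charge go along with the barrier here?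

Among the four members, in two of the four pairs that differ in both, the lower barrier in electronic energy above the separated molecules at ωB97M-V/def2-TZVP//B3LYP-D3(BJ)/def2-SVP in the gas phase goes with the more negative charge on N2 at the transition state, in the other two with the less negative: the two do not go one way together; in one further pair the barrier differs though that charge does not.

The next look goes to the products as drawn. Take `N#CC[N:4]1[N:9]=[N:2][C@@H:3]2CCCC[C@@:6]21CC#N` as our example. The five atoms N4, N9, N2, C3 and C6 now stand in a closed ring, and that ring shares C6-C3 with the ring of six carbons. N4 still bears its group, C3 still bears its hydrogen, and C6 now has four neighbours and no hydrogen. The other three products differ from this one in the group on N4 alone, leaving aside how the stereocentres are written.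

What is the energy of the whole change, from the separate molecules to the closed ring? The calculation opens this column with a reaction energy for the cyanomethyl member of -32.1 kcal/mol in electronic energy between the separate, relaxed molecules of the two sides at ωB97M-V/def2-TZVP//B3LYP-D3(BJ)/def2-SVP in the gas phase. Beside it we write a reaction energy for the methyl member of -31.6 kcal/mol in electronic energy between the separate, relaxed molecules of the two sides at ωB97M-V/def2-TZVP//B3LYP-D3(BJ)/def2-SVP in the gas phase. Then comes a reaction energy for the ethyl member of -31.0 kcal/mol in electronic energy between the separate, relaxed molecules of the two sides at ωB97M-V/def2-TZVP//B3LYP-D3(BJ)/def2-SVP in the gas phase. The fourth entry is a reaction energy for the vinyl member of -30.5 kcal/mol in electronic energy between the separate, relaxed molecules of the two sides at ωB97M-V/def2-TZVP//B3LYP-D3(BJ)/def2-SVP in the gas phase.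

Does the reaction energy go along with the barrier here?

Among the four members, in every pair that differs in both, the lower barrier in electronic energy above the separated molecules at ωB97M-V/def2-TZVP//B3LYP-D3(BJ)/def2-SVP in the gas phase goes with the lower reaction energy between the separate, relaxed molecules of the two sides; in two further pairs the barrier differs though the reaction energy does not.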